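Start at the reactant end of the path, where no bond has started to change and there are still two molecules, written left of the arrow in `CO[B:8](OC)[CH2:1]/[CH:5]=[CH:9]\C.FC[CH:7]=[O:4]>>CO[B:8](OC)[O:4][C@@H:7](CF)[C@H:9](C)[CH:5]=[CH2:1]`. As drawn, from left to right, this step is an allylboration of an aldehyde.

Boron molecule, for my notes. B8 carries two methoxy groups and one carbon, the methylene C1. C1 is joined to C5, and C5 is double-bonded to C9. So the chain runs from boron through three carbons, and its double bond lies at the end away from boron. C5 bears one hydrogen. C9 bears one hydrogen and a methyl group, the only substituent on the chain apart from boron. The other molecule is an aldehyde: C7 is double-bonded to O4 and bears one hydrogen and a fluoromethyl group. The fluorine stands on the carbon next to C7, on no reacting atom itself. No atom carries a formal charge on either side of the arrow.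

Now the bonds, read off both sides. Two bonds form: C9-C7 joins the chain to the aldehyde carbon, and B8-O4 joins boron to the aldehyde oxygen. One bond breaks: C1-B8. Three more change order. C5-C1 rises to a double bond, C9-C5 drops to a single bond, and O4-C7 drops to a single bond. Easy slip to avoid: the carbon that bonds to C7 is C9, the methyl-bearing end of the chain, and C1 is the carbon that leaves boron.

On the product side there is one molecule. C1 is now a terminal methylene, double-bonded to C5. C9 bears its hydrogen, its methyl group, C5 and C7. C7 bears its hydrogen, the fluoromethyl group, O4 and C9. C7 and C9 are both drawn as stereocentres. B8 now has three oxygens on it: the two methoxy oxygens and O4. The methoxy, methyl and fluoromethyl groups come through as drawn on the left.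

In the calculation, the reacting atoms at the saddle point form a ring of six atoms, B8, O4, C7, C9, C5 and C1, in a chair.

How far a bond has come means the share that it has made of its change in Wiberg bond order between the path's two ends; energies are electronic, at B3LYP-D3(BJ)/def2-SVP, in the gas phase, counted from the complex of the two partners. The step has a barrier of 9.3 kcal/mol and a reaction energy of -35.5 kcal/mol. The saddle point in numbers: C9-C7 2.36 Å (bond order 0.23), B8-O4 1.66 Å (bond order 0.57) and C1-B8 1.70 Å (bond order 0.75). 31%: so far, on the mean, the three forming and breaking bonds have come at the saddle point; over 67 steps of the class, computed alike, the median is 38%, and the middle eight tenths run from 29% to 45%: this step lies inside that span. Up to a reaction energy of -36.4 kcal/mol, their median, these steps make up the more downhill half, with saddle points at a median of 34%; the other half at 43%: in this class the bonds have come less far at the saddle points of the more downhill steps; this step is of the less downhill half. Taken class by class, 87 classes computed alike: the classes' saddle points lie at a median of 27% in the third with the most downhill median reaction energies (-107.9 kcal/mol to -31.5 kcal/mol), 39% in the middle third, 51% in the third at the uphill end (-9.5 kcal/mol to +39.7 kcal/mol); this step's class, at -36.4 kcal/mol, belongs to the first third; for related steps textbooks know this direction, the more downhill the earlier the saddle point, as the Hammond postulate. On a next step of this step's class allow for 9 points to either side of the class's median: eight of ten or more of its steps lie within that; less far the more downhill that next step is.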